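The hydrogen member: `C[N+:9](=[CH2:2])[CH2-:3].COC(=O)O[CH:6]=[CH2:5]>>COC(=O)O[C@@H:6]1[CH2:3][N:9](C)[CH2:2][CH2:5]1`. The acetyl member: `CC(=O)/[CH:2]=[N+:9](\C)[CH2-:3].COC(=O)O[CH:6]=[CH2:5]>>COC(=O)O[C@H:6]1[CH2:3][N:9](C)[C@@H:2](C(C)=O)[CH2:5]1`. One class holds both reactions shown: taken from left to right as drawn, either one is a 1,3-dipolar cycloaddition of an azomethine ylide to an alkene.

One change separates the two: C2 carries a hydrogen in the hydrogen member and an acetyl group, attached through its carbonyl carbon, in the acetyl member. Note to self, left-hand side of each reaction: two separate molecules. One is the ylide, a chain of C2, N9 and C3 with a double bond C2-N9, a formal plus on N9 and a formal minus on C3. The other is the alkene, with its double bond C5-C6 and a methoxycarbonyloxy group on C6. Right-hand side of each: one neutral molecule built on a five-membered ring that runs N9, C2, C5, C6, C3. New on this side: C2-C5 and C3-C6, the two bonds that close the ring. C2-N9 drops to a single bond. C5-C6 drops to a single bond. The two formal charges are gone. The changed group stands directly on an atom whose bonds change, on both sides of the reaction: C2 is a ylide end on the left and a ring carbon bonded to N9 and C5 on the right.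

Right-hand side less left-hand side, taken between the separate, relaxed molecules of the two sides: that is either member's reaction energy; lower means further towards the negative; at 1.0 kcal/mol or less apart, two reaction energies are too close to call; what is compared throughout is the electronic reaction energy in the gas phase; at neither level is a structure relaxed again: reactants and products stand as optimised at B3LYP-D3(BJ)/def2-SVP. The hydrogen member's reaction energy at B3LYP-D3(BJ)/def2-SVP amounts to -70.7 kcal/mol, the acetyl member's to -55.7 kcal/mol; the difference comes to 15.0 kcal/mol, and the lower value belongs to the hydrogen member. For the reaction energy at B3LYP-D3(BJ)/def2-TZVP the calculation returns -63.8 kcal/mol for the hydrogen member and -47.9 kcal/mol for the acetyl member: the hydrogen member is lower in reaction energy by 15.9 kcal/mol. On paper, the acetyl member's reaction forwards and the hydrogen member's backwards add up to an exchange, whose energy is the acetyl member's reaction energy less the hydrogen member's. As the level changes, the hydrogen member's reaction energy shifts by +6.9 kcal/mol, the acetyl member's by +7.8 kcal/mol; with its sign, the difference is +15.0 kcal/mol before and +15.9 kcal/mol after the change, 0.9 kcal/mol apart. From 487 reactions of this class 603 pairs were formed and counted: by size, reaction energies shift by 6.9 kcal/mol in the median and differences change by 0.5 kcal/mol; eight in ten differences change by no more than 1.1 kcal/mol; a lower member can be named at B3LYP-D3(BJ)/def2-SVP in 488 pairs: at B3LYP-D3(BJ)/def2-TZVP the same member is lower in 441, the other in none, and the call is too close in 47; the pairs counted for the class include this pair. Looking ahead to the next pair of this class, take the difference as it stands at B3LYP-D3(BJ)/def2-SVP and use that value at B3LYP-D3(BJ)/def2-TZVP: eight pairs out of ten stay within 1.1 kcal/mol; the lower member stays the lower in 441 of 488 pairs that can be ranked; single reaction energies are shifted at least twice as much, 6.9 kcal/mol against 0.5 kcal/mol in the median; agreement between the two settings is counted; the accuracy of either level is a separate matter. This pair: a change of 0.9 kcal/mol in the difference, within the 1.1 kcal/mol that covers eight pairs in ten; the hydrogen member stays the lower member, at B3LYP-D3(BJ)/def2-SVP and at B3LYP-D3(BJ)/def2-TZVP.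

How often such an estimate holds was counted on some computed cases of the class; for further cases it may hold less often.

The reaction energies are better taken from ωB97M-V/def2-TZVP, which on the same geometries gives -75.8 kcal/mol for the hydrogen member and -62.6 kcal/mol for the acetyl member.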